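The forecaster could see the drawn structures, the bonds that change, the level and the medium; it could see no energy, no distance and no bond order. On paper the starting material is `[CH3:9][O:8][C@@H:5](C)C#N`, an ether whose oxygen O8 joins a methyl carbon, C9, to a carbon, C5, that also carries a methyl group, a cyano group and the hydrogen H5. The products are `[CH2:9]=[O+:8][C:5](C)=C=[N-]` and `[H][H]`. Two bonds to hydrogen are given up: C5-H5 breaks and C9-H9 breaks. The new bond H9-H5 forms, and the two hydrogens leave as one molecule. The reacting atoms H5, C5, O8, C9 and H9 make up a ring of five. What is left behind is drawn with a positive formal charge on O8 and a negative one on the nitrogen.

The forecaster reasoned that turning a neutral ether into a charge-separated species would cost a great deal of energy. It expected the barrier to lie above the already large price of pushing two hydrogens off saturated carbon in one go. The forecaster thought that the cyano group would help only a little by letting H5 leave like a proton. It thought that the lone pair on O8 would help at the other end by letting H9 leave like a hydride. The forecaster argued that so costly a step should have a transition state that looks like the products, with both bonds from carbon to hydrogen stretched. It expected H5 to have moved away from C5 by a smaller amount than H9 from C9, since the cyano group was thought to steady partial charge from the start.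

Now the geometry. Both bonds begin alike, with a C5-H5 distance of 1.11 Å at the reactant end of the path and a C9-H9 distance of 1.11 Å. At the saddle point the calculation gives H9-H5 at 0.86 Å and C5-H5 at 1.90 Å and C9-H9 at 1.79 Å at the transition state. Set side by side, C9-H9 at the transition state, 1.79 Å, is shorter than C5-H5, 1.90 Å. So the guess that H5 would have moved less far from C5 than H9 from C9 does not hold. For comparison, the free hydrogen molecule has an H9-H5 distance of 0.76 Å at the product end of the path.

How far has each bond gone? A word on the bookkeeping: the charges are IAO charges and the bond orders are of Wiberg's kind, in the IAO basis, at B3LYP-D3(BJ)/def2-SVP. By that count the three forming and breaking bonds have made 77% of their change in bond order on average at the transition state, and at the transition state, C5-H5 and C9-H9 are about equally far along. The proton and hydride question is one for the charges: the calculation gives a charge of -0.01 e on H5 at the transition state and a charge of -0.01 e on H9. As for the course of the path, the path has a single stage.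

That leaves the energy, and here the level is ωB97M-V/def2-TZVP//B3LYP-D3(BJ)/def2-SVP in the gas phase and the energies are given in electronic energy, unless something else is named; a barrier is counted from the minimum at the reactant end of the path. For the climb the calculation gives a barrier of 84.3 kcal/mol in electronic energy above the minimum at the reactant end of the path at ωB97M-V/def2-TZVP//B3LYP-D3(BJ)/def2-SVP in the gas phase. For the step from end to end it gives a reaction energy of 80.6 kcal/mol in electronic energy between the minima at the two ends of the path at ωB97M-V/def2-TZVP//B3LYP-D3(BJ)/def2-SVP in the gas phase.

The guesses can now be taken one by one. On the height, the blind forecast of 92.0 kcal/mol for the barrier in electronic energy above the minimum at the reactant end of the path at ωB97M-V/def2-TZVP//B3LYP-D3(BJ)/def2-SVP in the gas phase came out 7.7 kcal/mol too high. On the bond at the carbon bearing the cyano group, the blind forecast of 1.45 Å for C5-H5 at the transition state came out 0.45 Å too short. On the bond at the methoxy carbon, the forecast of 1.55 Å for C9-H9 came out 0.24 Å too short. On the position of the saddle point, the blind forecast that the transition state would be late holds: this is a late transition state.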